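The bonds we have to deal with stand in `COC(OC)[C:7]1=[CH:8][C@H:6](C)[S:3](=O)(=O)[CH2:1]1>>COC(OC)[C:7](/[CH:8]=[CH:6]\C)=[CH2:1].O=[S:3]=O`: C6-S3 and C1-S3 break, and both of them end at S3. That takes S3 and its two oxygens out of the five-membered ring of `COC(OC)[C:7]1=[CH:8][C@H:6](C)[S:3](=O)(=O)[CH2:1]1` as `O=S=O`. In the carbon frame, C6-C8 rises to a double bond, C7-C1 rises to a double bond, and C8-C7 drops to a single bond. C6 carries the methyl group and C7 the dimethoxymethyl group, and both stay on the diene `C=C(/C=C\C)C(OC)OC`. As drawn, from left to right, this step is a cheletropic loss of sulfur dioxide from a 3-sulfolene to a diene.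

The saddle point and the minima on both sides are optimised at B3LYP-D3(BJ)/def2-SVP, and every other level we write on the board is a single point on those geometries. What does this saddle point cost? Where do the separated products lie? And how far apart do the numbers for this one step stand from level to level?

Barriers are counted from the reactant at its lowest located minimum; unless something else is named they are given in electronic energy, in the gas phase, at B3LYP-D3(BJ)/def2-SVP. The calculation finds a 23.3 kcal/mol barrier in electronic energy above the reactant at its lowest located minimum at B3LYP-D3(BJ)/def2-SVP in the gas phase. For the two sides of the step we write down a reaction energy in electronic energy between the separate, relaxed molecules of the two sides at B3LYP-D3(BJ)/def2-SVP in the gas phase that comes to 15.9 kcal/mol.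

We start a new line on the board. What stands on it? Here the saddle point carries a 26.4 kcal/mol barrier in electronic energy above the reactant at its lowest located minimum at B3LYP-D3(BJ)/6-31G(d)//B3LYP-D3(BJ)/def2-SVP in the gas phase. The two sides show a reaction energy in electronic energy between the separate, relaxed molecules of the two sides at B3LYP-D3(BJ)/6-31G(d)//B3LYP-D3(BJ)/def2-SVP in the gas phase that comes to 18.2 kcal/mol. Set against B3LYP-D3(BJ)/def2-SVP, B3LYP-D3(BJ)/6-31G(d)//B3LYP-D3(BJ)/def2-SVP raises the barrier, counted from the reactant at its lowest located minimum, by 3.1 kcal/mol, both in electronic energy in the gas phase.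

Next on the board comes another line. The step now has a 29.2 kcal/mol barrier in electronic energy above the reactant at its lowest located minimum at B3LYP-D3(BJ)/def2-TZVP//B3LYP-D3(BJ)/def2-SVP in the gas phase. Its two sides come with a reaction energy in electronic energy between the separate, relaxed molecules of the two sides at B3LYP-D3(BJ)/def2-TZVP//B3LYP-D3(BJ)/def2-SVP in the gas phase that comes to 18.8 kcal/mol. Set against B3LYP-D3(BJ)/def2-SVP, B3LYP-D3(BJ)/def2-TZVP//B3LYP-D3(BJ)/def2-SVP raises the barrier, counted from the reactant at its lowest located minimum, by 5.9 kcal/mol, both in electronic energy in the gas phase.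

Then we open one more line. What do we write for the saddle point on this line? The calculation has a 34.6 kcal/mol barrier in electronic energy above the reactant at its lowest located minimum at M06-2X/6-31G(d)//B3LYP-D3(BJ)/def2-SVP in the gas phase. Beside it we note a reaction energy in electronic energy between the separate, relaxed molecules of the two sides at M06-2X/6-31G(d)//B3LYP-D3(BJ)/def2-SVP in the gas phase that comes to 21.9 kcal/mol. Set against B3LYP-D3(BJ)/def2-SVP, M06-2X/6-31G(d)//B3LYP-D3(BJ)/def2-SVP raises the barrier, counted from the reactant at its lowest located minimum, by 11.3 kcal/mol, both in electronic energy in the gas phase.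

One line on the board remains. Here we write a 36.7 kcal/mol barrier in electronic energy above the reactant at its lowest located minimum at M06-2X/def2-TZVP//B3LYP-D3(BJ)/def2-SVP in the gas phase. For the two sides we have a reaction energy in electronic energy between the separate, relaxed molecules of the two sides at M06-2X/def2-TZVP//B3LYP-D3(BJ)/def2-SVP in the gas phase that comes to 22.5 kcal/mol. Set against B3LYP-D3(BJ)/def2-SVP, M06-2X/def2-TZVP//B3LYP-D3(BJ)/def2-SVP raises the barrier, counted from the reactant at its lowest located minimum, by 13.3 kcal/mol, both in electronic energy in the gas phase.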